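The step as drawn is `CC(C)C[C:8]1=[C:2](C)[CH2:7][O:3][C:5](=O)[CH2:4]1>>CC(C)C[C:8]([C:2](C)=[CH2:7])=[CH2:4].O=[C:5]=[O:3]`. The reactant is a six-membered ring with one oxygen, O3, in it. C8 carries an isobutyl group and C2 a methyl group, and these two carbons share the ring double bond. On one side of that double bond, C7 is a methylene bonded to O3. On the other side, C4 is a methylene bonded to C5, the carbonyl carbon of the ester group.

As drawn, from left to right, this step is a retro-hetero-Diels-Alder loss of carbon dioxide from a 3,6-dihydro-2-pyranone to a diene.

Which bonds have to change? Two bonds break: C4-C5 and C7-O3. C4-C8 and C2-C7 each rise to a double bond, while C8-C2 drops to a single bond. O3-C5 rises to a double bond as well. The isobutyl and methyl groups stay where they were, on the two inner carbons of the diene, and C4 and C7 become its methylene ends.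

The saddle point and the minima on both sides were optimised at B3LYP-D3(BJ)/def2-SVP. Each of the other two levels here is a single point on those geometries. How high is the barrier at each level, and how far apart do the numbers lie? And what reaction energy does each level give?

What follows is electronic energy at B3LYP-D3(BJ)/def2-SVP in the gas phase wherever nothing else is named, with each barrier counted from the reactant at its lowest located minimum. The step has a barrier of 40.0 kcal/mol in electronic energy above the reactant at its lowest located minimum at B3LYP-D3(BJ)/def2-SVP in the gas phase. On those geometries, the next level, with the same functional on another basis set, gives a barrier of 38.7 kcal/mol in electronic energy above the reactant at its lowest located minimum at B3LYP-D3(BJ)/6-31G(d)//B3LYP-D3(BJ)/def2-SVP in the gas phase. On the same geometries, the last level, with another functional and another basis set, gives a barrier of 42.3 kcal/mol in electronic energy above the reactant at its lowest located minimum at PBE0-D3(BJ)/def2-TZVP//B3LYP-D3(BJ)/def2-SVP in the gas phase.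

Now the two sides of the step, the reactant against the diene and carbon dioxide. The geometry's own level has a 4.5 kcal/mol reaction energy in electronic energy between the separate, relaxed molecules of the two sides at B3LYP-D3(BJ)/def2-SVP in the gas phase. The next level, on the same geometries, has a 5.1 kcal/mol reaction energy in electronic energy between the separate, relaxed molecules of the two sides at B3LYP-D3(BJ)/6-31G(d)//B3LYP-D3(BJ)/def2-SVP in the gas phase. The last level, again on those geometries, has a 6.8 kcal/mol reaction energy in electronic energy between the separate, relaxed molecules of the two sides at PBE0-D3(BJ)/def2-TZVP//B3LYP-D3(BJ)/def2-SVP in the gas phase.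

How large is each shift of the barrier against the geometry's own level? Taking the levels in the same order, going from B3LYP-D3(BJ)/def2-SVP to B3LYP-D3(BJ)/6-31G(d)//B3LYP-D3(BJ)/def2-SVP, in electronic energy in the gas phase, lowers the barrier, counted from the reactant at its lowest located minimum, by 1.3 kcal/mol. For the last level, going from B3LYP-D3(BJ)/def2-SVP to PBE0-D3(BJ)/def2-TZVP//B3LYP-D3(BJ)/def2-SVP, in electronic energy in the gas phase, raises the barrier, counted from the reactant at its lowest located minimum, by 2.4 kcal/mol.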